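A: Look at the reactant `[CH2:6]=[CH:8]/[CH:3]=[CH:9]\[C@H:7](C)c1ncco1`. C7 carries H7, a methyl group and the oxazole ring, and it is joined to C9. The chain then runs over C3 and C8 to the terminal methylene carbon C6.
B: Which bonds must change?
A: H7-C7 breaks and H7-C6 forms. C7-C9 rises to a double bond, C9-C3 drops to a single bond, C3-C8 rises to a double bond, C8-C6 drops to a single bond. The product is `[CH3:6]/[CH:8]=[CH:3]\[CH:9]=[C:7](/C)c1ncco1`.
B: What would one expect for the climb, from the structures alone?
A: The forecaster reasoned that the unsubstituted shift of this class is costly, because the hydrogen would have to bridge two distant carbons. It thought that the methyl group and the oxazole ring on C7 should stabilise the unsaturation developing there. The barrier was therefore expected somewhat below that of the parent.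
B: And the reaction energy?
A: The forecaster argued that a terminal alkene would give way to a more substituted alkene conjugated with the ring and the diene. It reasoned that the cis arrangement should take back a part of that gain.
B: Fix the convention before any number.
A: Here energies are given in electronic energy at ωB97M-V/def2-TZVP//B3LYP-D3(BJ)/def2-SVP in the gas phase, unless something else is named, and a barrier is counted from the reactant at its lowest located minimum. The saddle point then stands at a barrier of 36.8 kcal/mol in electronic energy above the reactant at its lowest located minimum at ωB97M-V/def2-TZVP//B3LYP-D3(BJ)/def2-SVP in the gas phase.
B: Against the estimate?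
A: The blind forecast of 33.0 kcal/mol for the barrier in electronic energy above the reactant at its lowest located minimum at ωB97M-V/def2-TZVP//B3LYP-D3(BJ)/def2-SVP in the gas phase was 3.8 kcal/mol too low.
B: Now the two sides of the equation.
A: For these, the blind forecast of -7.0 kcal/mol for the reaction energy in electronic energy between the separate, relaxed molecules of the two sides at ωB97M-V/def2-TZVP//B3LYP-D3(BJ)/def2-SVP in the gas phase was 0.8 kcal/mol too low, which counts as a hit.
B: The same saddle point can be quoted in other kinds of energy. Go through them.
A: With zero-point energy the calculation has a barrier of 34.0 kcal/mol in electronic energy with zero-point energy above the reactant at its lowest located minimum at ωB97M-V/def2-TZVP//B3LYP-D3(BJ)/def2-SVP in the gas phase. As an enthalpy it is a barrier of 33.2 kcal/mol in enthalpy above the reactant at its lowest located minimum at ωB97M-V/def2-TZVP//B3LYP-D3(BJ)/def2-SVP in the gas phase.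
B: What is the free energy of activation?
A: It is the free energy of the saddle point minus that of the reactant, thermal and entropic terms included, and it is the quantity that enters a rate.
A: In the harmonic treatment, going from electronic energy to free energy (harmonic, 1 atm) at B3LYP-D3(BJ)/def2-SVP in the gas phase moves the barrier, counted from the reactant at its lowest located minimum, by 0.4 kcal/mol, which counts as about the same.
B: And with the low modes treated after Grimme?
A: That treatment yields a barrier of 35.4 kcal/mol in free energy (low modes after Grimme, 1 atm) above the reactant at its lowest located minimum at ωB97M-V/def2-TZVP//B3LYP-D3(BJ)/def2-SVP in the gas phase.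
B: One molecule turns into one molecule. What of the standard state?
A: At the other standard state we find a barrier of 35.4 kcal/mol in free energy (low modes after Grimme, 1 M) above the reactant at its lowest located minimum at ωB97M-V/def2-TZVP//B3LYP-D3(BJ)/def2-SVP in the gas phase.
B: Finally, where else can the climb begin?
A: The path has a minimum of its own at its reactant end. The step has a barrier of 34.3 kcal/mol in electronic energy above the minimum at the reactant end of the path at ωB97M-V/def2-TZVP//B3LYP-D3(BJ)/def2-SVP in the gas phase.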